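Two bonds have to be made in `[CH2:6]=[N+:7]=[N-:8].Fc1cc(F)cc([C:5]#[CH:2])c1>>Fc1cc(F)cc([C:5]2=[CH:2][CH2:6][N:7]=[N:8]2)c1`: C6-C2 and N8-C5. As drawn, from left to right, this step is a 1,3-dipolar cycloaddition of a diazo compound to an alkyne. Two molecules stand on the left. One is diazomethane, `[CH2:6]=[N+:7]=[N-:8]`, a chain of three atoms: the carbon C6 with its two hydrogens, the central nitrogen N7 with a formal positive charge, and the terminal nitrogen N8 with a formal negative charge. The other is `[CH:2]#[C:5]c1cc(F)cc(F)c1`, a terminal alkyne with its triple bond between C2 and C5. C2 carries a hydrogen, and C5 carries a benzene ring with two fluorine atoms, each meta to the alkyne. One molecule stands on the right, `Fc1cc(F)cc([C:5]2=[CH:2][CH2:6][N:7]=[N:8]2)c1`, with a five-membered ring of three carbons and two nitrogens. No pair of atoms bonded on the left comes apart on the right. The C6-N7 bond drops to a single bond, and the C2-C5 triple bond becomes a double bond within the ring. The formal charges of N7 and N8 are absent from the product as drawn. There, C5 holds the benzene ring, N8 and C2, while C6 is a methylene carbon between C2 and N7.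

Both levels are run on one set of geometries, from B3LYP-D3(BJ)/def2-SVP; each reaction energy is taken between the separate, relaxed molecules of the two sides; the energies are electronic, in the gas phase. The reaction energy of this step is -56.6 kcal/mol at B3LYP-D3(BJ)/def2-SVP, -58.3 kcal/mol at ωB97M-V/def2-TZVP: the reaction energy shifts by -1.7 kcal/mol. Within the class, over 479 counted steps, the same change of level shifts the reaction energy by -2.4 kcal/mol in the median, by -4.2 kcal/mol to -0.6 kcal/mol in eight of ten; among those counted, this step lies inside that span. On a further step of the class, take 2.4 kcal/mol off the value at B3LYP-D3(BJ)/def2-SVP, and the result estimates that step's reaction energy at ωB97M-V/def2-TZVP, with a margin of 1.8 kcal/mol (how far that span reaches from its median); what the margin covers is the shift's spread among the counted steps, not the error of either level. For this step the rule yields -56.6 kcal/mol less 2.4 kcal/mol, that is -59.0 kcal/mol; at ωB97M-V/def2-TZVP the calculation gives -58.3 kcal/mol, 0.7 kcal/mol away, inside the margin.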